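`N#CC[C:7]#[N+:3][S-:5].CC[CH:8]=[C:4](C)C>>CC[C@H:8]1[S:5][N:3]=[C:7](CC#N)[C:4]1(C)C`

`[CH:7]#[N+:3][S-:5].CC[CH:8]=[C:4](C)C>>CC[C@H:8]1[S:5][N:3]=[CH:7][C:4]1(C)C`

As drawn, from left to right, either reaction is a 1,3-dipolar cycloaddition of a nitrile sulfide to an alkene.

The single change between the two structures lies on C7, the carbon end of the nitrile sulfide and an atom that gains a bond in the reaction: the cyanomethyl member bears there a methylene carbon with a cyano group on it, and the hydrogen member bears a hydrogen atom. In each nitrile sulfide C7 is triply bonded to N3, and N3 is singly bonded to S5; N3 carries the formal positive charge and S5 the formal negative one. The partner is the same alkene in both members: C8, which bears an ethyl group and a hydrogen atom, is doubly bonded to C4, which bears two methyl groups. In both reactions two bonds form, C7-C4 and S5-C8, and no bond breaks as drawn. C4-C8 drops to a single bond, and C7-N3 is drawn double in the product. Each product is neutral and holds a five-membered ring of one sulfur, one nitrogen and three carbon atoms. The ring runs S5, N3, C7, C4, C8 and back to S5, and C8 is drawn with a single configuration.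

Which barrier is the lower is said only for gaps over 1.0 kcal/mol; every barrier below is an electronic energy at B3LYP-D3(BJ)/def2-SVP; the zero of both barriers is the separated molecules; each structure is the one optimised in the gas phase, with the solvent model added by a single-point calculation.

For the cyanomethyl member the barrier in the gas phase is 3.8 kcal/mol, for the hydrogen member it is 6.0 kcal/mol; between the two lies a gap of 2.2 kcal/mol, the cyanomethyl member being the lower.

In a conductor-like polarizable continuum model of acetonitrile the barrier is 6.7 kcal/mol for the cyanomethyl member and 8.0 kcal/mol for the hydrogen member; the gap is 1.3 kcal/mol, and the lower barrier is the cyanomethyl member's.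

Going from the gas phase to the conductor-like model of acetonitrile, the barrier of the cyanomethyl member moves by +2.9 kcal/mol, that of the hydrogen member by +2.0 kcal/mol; the hydrogen member's barrier less the cyanomethyl member's makes a gap of +2.2 kcal/mol before the change and of +1.3 kcal/mol after, a move of 0.9 kcal/mol.

Over 522 counted pairs, made of 364 reactions of this class, a barrier's move has a median size of 2.9 kcal/mol, a gap's move one of 0.6 kcal/mol, and eight of ten gaps move by no more than 1.2 kcal/mol; where the gap is called in the gas phase, in 284 pairs, the order holds in the conductor-like model of acetonitrile in 235, turns in 1 and is too close to call in 48; the count takes in this pair too.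

Turning to a further pair of the class, the gap in the gas phase carries over to the conductor-like model of acetonitrile as it is, within 1.2 kcal/mol in eight cases of ten; a barrier by itself moves by 2.9 kcal/mol in the median, at least twice as far as a gap (0.6 kcal/mol); these numbers leave aside how near the continuum model comes to the truth.

Worked on this pair: a move of 0.9 kcal/mol, within the allowance of 1.2 kcal/mol; the pair's order holds: the cyanomethyl member has the lower barrier in the gas phase and in the conductor-like model of acetonitrile.

How often such an estimate holds was counted on some computed cases of the class; for further cases it may hold less often.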